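`Br[C:3]#[N+:5][O-:2].CC/[CH:7]=[CH:1]/C=O>>CC[C@@H:7]1[C:3](Br)=[N:5][O:2][C@H:1]1C=O`

`[CH:3]#[N+:5][O-:2].CC/[CH:7]=[CH:1]/C=O>>CC[C@@H:7]1[CH:3]=[N:5][O:2][C@H:1]1C=O`

As drawn, from left to right, either reaction is a 1,3-dipolar cycloaddition of a nitrile oxide to an alkene.

The bromo member has a bromine atom on C3 of the nitrile oxide, and the hydrogen member has a hydrogen atom there; that one group is the whole change between the two drawings. In either nitrile oxide, C3 is joined to N5 by a triple bond, and N5 is bonded to O2. N5 carries a positive formal charge and O2 a negative one. The partner is the same five-carbon aldehyde in the bromo member and the hydrogen member. Its double bond runs between C7 and C1, with the aldehyde group on C1 and an ethyl group on C7.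

Two bonds form in each reaction: C3-C7 and O2-C1. No bond breaks as drawn. C7-C1 drops to a single bond, and C3-N5 goes from a triple to a double bond. The changed group stands directly on C3, an atom that takes one of the new bonds.

Each product is a neutral five-membered ring of C3, N5, O2, C1 and C7, with a double bond between C3 and N5. The ethyl group stays on C7 and the aldehyde group on C1, and the bromine or hydrogen stays on C3.

The energies at both levels rest on the geometries optimised at B3LYP-D3(BJ)/def2-SVP; the two barriers have the same kind of zero: the separated molecules; every barrier below is an electronic energy in the gas phase; at 1.0 kcal/mol or less a gap counts as too close to call.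

At B3LYP-D3(BJ)/def2-SVP the barrier is 4.7 kcal/mol for the bromo member and 9.3 kcal/mol for the hydrogen member: the bromo member has the lower barrier, by 4.6 kcal/mol.

At B3LYP-D3(BJ)/def2-TZVP one finds a barrier of 7.4 kcal/mol for the bromo member and of 12.2 kcal/mol for the hydrogen member, a gap of 4.8 kcal/mol with the bromo member as the lower.

With the change of level the bromo member's barrier moves by +2.7 kcal/mol and the hydrogen member's by +2.9 kcal/mol; the hydrogen member's barrier less the bromo member's makes a gap of +4.6 kcal/mol before the change and of +4.8 kcal/mol after, a move of 0.2 kcal/mol.

Over 781 counted pairs, made of 884 reactions of this class, a single barrier moves by a median of 2.8 kcal/mol, the gap of a pair by a median of 0.3 kcal/mol, signs left aside; eight of ten gaps stay within 0.7 kcal/mol; 445 of the pairs have a gap that is called at B3LYP-D3(BJ)/def2-SVP: at B3LYP-D3(BJ)/def2-TZVP the order is kept in 378 of these, turned round in none and too close to call in 67; the count takes in this pair too.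

For a further pair of this class, the estimate of the gap at B3LYP-D3(BJ)/def2-TZVP is the gap at B3LYP-D3(BJ)/def2-SVP, to within 0.7 kcal/mol in eight cases of ten; a single barrier is another matter: its median move, 2.8 kcal/mol, is at least twice the gap's, 0.3 kcal/mol; the 0.7 kcal/mol comes from the spread of the gaps' moves and says nothing of the error of either level.

With 0.2 kcal/mol, the move of this pair's gap lies within the allowance of 0.7 kcal/mol; the pair's order holds: the bromo member has the lower barrier at B3LYP-D3(BJ)/def2-SVP and at B3LYP-D3(BJ)/def2-TZVP.

How often such an estimate holds was counted on some computed cases of the class; for further cases it may hold less often.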